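Student: Looking at `c1cccc(c1)/C=C1\O[C@]([C:8]([O-:6])=O)(OC1=O)C(C)C.[CH2:5]([Br:9])c1ccc(F)cc1>>CC([C@@]1([C:8]([O:6][CH2:5]c2ccc(cc2)F)=O)OC(/C(O1)=C/c1ccccc1)=O)C.[Br-:9]`, how high is the barrier for this step?

Tutor: What has to change at C5 for the right side to come out of the left? Read the two sides slowly. On the left, O6 carries the negative charge and is bonded to C8, and C5 is a methylene carbon on the fluorinated benzene ring, bonded to Br9. On the right, one bond forms, O6-C5, and one breaks, C5-Br9, and bromide stands alone. In kind, the step is an SN2 attack on an alkyl halide by a carboxylate. The substrate also holds a five-membered ring with two oxygens in it. The ring carbon bearing C8 carries an isopropyl group as well.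

Now picture the saddle point. How long are the two reacting bonds there? The transition state has an O6-C5 separation of 1.99 Å and C5-Br9 at 2.56 Å at the transition state. For scale, the calculation returns C5-Br9 measuring 1.98 Å at the path's reactant end and O6-C5 measuring 1.46 Å at the path's end.

GFN2-xTB yielded the Wiberg bond orders and the charges. How much bonding does each of the two carry at that point? The same structure has O6-C5 with a bond order of 0.31 at the saddle and C5-Br9 with a bond order of 0.46. Does the bond behind the reacting oxygen take part too? Here the saddle point shows C8-O6 with a bond order of 1.40. And which partner supplies the electrons? The substrate has given up charge at the transition state, and the fluorobenzyl bromide has taken up charge at the transition state.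

That leaves your question about the height. The origin of the energies and structures is a neural network potential named OrbMol v2. For the height itself, barriers count from the complex of the two partners, in gas-phase free energy (298 K, 1 atm, Grimme's treatment of low modes), unless said otherwise. This step carries a 17.4 kcal/mol barrier. A single initial conformer stands behind the barrier. The potential imitates ωB97M-V/def2-TZVPD.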